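Take the drawing, `Clc1ccc([N:9]=[N+:6]=[N-:3])cc1.CC[C:2]#[CH:7]>>CC[c:2]1[n:3][n:6][n:9](-c2ccc(Cl)cc2)[cH:7]1`, and look at what sits on the reacting atoms. N9 of the azide carries the chlorophenyl ring, while N6 and N3 carry no group at all. On the alkyne, C2 carries the ethyl group and C7 carries only a hydrogen.

As drawn, from left to right, this step is a 1,3-dipolar cycloaddition of an azide to an alkyne.

Which bonds must form? N9-C7 forms at the hydrogen-bearing carbon, and N3-C2 forms at the ethyl-bearing carbon. The product, `CC[c:2]1[cH:7][n:9](-c2ccc(Cl)cc2)[n:6][n:3]1`, holds a five-membered ring. You can read off that C7, with its hydrogen, stands between C2 and N9 in that ring.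

How high should the barrier be, before you see any number? The forecaster reasoned that the substituents would change it only mildly. It thought the chlorophenyl ring would help the interaction with the alkyne. It reasoned that the ethyl group would make the alkyne a poorer partner. The forecaster argued that the azide would have to bend appreciably and that the alkyne would be a weak partner for it. It concluded that the step would be intrinsically slow.

And the energy of the whole step? The forecaster expected a strongly negative reaction energy. It reasoned that pi bonds of both partners would be traded for new sigma bonds and a stabilised ring. It thought the ethyl group and the aryl conjugation would add a little more.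

Before any number, fix the terms: here the level is ωB97M-V/def2-TZVP//B3LYP-D3(BJ)/def2-SVP in the gas phase, energies are told in electronic energy and a barrier is measured from the separated molecules, save where something else is named. On those terms the calculation gives a 20.2 kcal/mol barrier at ωB97M-V/def2-TZVP//B3LYP-D3(BJ)/def2-SVP in the gas phase, in electronic energy, above the separated molecules. The blind forecast of 27.0 kcal/mol for the barrier in electronic energy above the separated molecules at ωB97M-V/def2-TZVP//B3LYP-D3(BJ)/def2-SVP in the gas phase came out 6.8 kcal/mol too high.

From where did that count start? From the separated molecules. A second zero is the complex at the reactant end of the path. The same saddle point carries a 24.2 kcal/mol barrier at ωB97M-V/def2-TZVP//B3LYP-D3(BJ)/def2-SVP in the gas phase, in electronic energy, above the complex of the two partners. Counted from the complex of the two partners the barrier in electronic energy at B3LYP-D3(BJ)/def2-SVP in the gas phase is 5.5 kcal/mol higher than counted from the separated molecules. Keep basis-set superposition in mind: with a double-zeta basis, partners that sit close use each other's basis functions, so the complex and the saddle point both come out a few kcal/mol too low relative to the separated molecules.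

What happens if you hold the structures fixed and change the method? Level after level on the same structures (the saddle point and the minima on both sides, from B3LYP-D3(BJ)/def2-SVP), the barrier in electronic energy above the separated molecules in the gas phase reads 14.4 kcal/mol at B3LYP-D3(BJ)/def2-SVP, 12.9 kcal/mol at B3LYP-D3(BJ)/6-31G(d), 17.7 kcal/mol at B3LYP-D3(BJ)/def2-TZVP, 22.1 kcal/mol at ωB97X-D/def2-TZVP and 20.2 kcal/mol at ωB97M-V/def2-TZVP. Which way does each one move the number, counted against the geometry's own level? Here going from B3LYP-D3(BJ)/def2-SVP to B3LYP-D3(BJ)/6-31G(d)//B3LYP-D3(BJ)/def2-SVP, in electronic energy in the gas phase, lowers the barrier, counted from the separated molecules, by 1.5 kcal/mol. Next, going from B3LYP-D3(BJ)/def2-SVP to B3LYP-D3(BJ)/def2-TZVP//B3LYP-D3(BJ)/def2-SVP, in electronic energy in the gas phase, raises the barrier, counted from the separated molecules, by 3.3 kcal/mol, and going from B3LYP-D3(BJ)/def2-SVP to ωB97X-D/def2-TZVP//B3LYP-D3(BJ)/def2-SVP, in electronic energy in the gas phase, raises the barrier, counted from the separated molecules, by 7.7 kcal/mol.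

Where does the step lead? The reaction comes with a -71.2 kcal/mol reaction energy at ωB97M-V/def2-TZVP//B3LYP-D3(BJ)/def2-SVP in the gas phase, in electronic energy, between the separate, relaxed molecules of the two sides. The blind forecast of -63.0 kcal/mol for the reaction energy in electronic energy between the separate, relaxed molecules of the two sides at ωB97M-V/def2-TZVP//B3LYP-D3(BJ)/def2-SVP in the gas phase came out 8.2 kcal/mol too high. The path shows a -67.3 kcal/mol reaction energy at ωB97M-V/def2-TZVP//B3LYP-D3(BJ)/def2-SVP in the gas phase, in electronic energy, between the minima at the two ends of the path. It also shows a -65.2 kcal/mol reaction energy at B3LYP-D3(BJ)/def2-SVP in the gas phase, in electronic energy, between the minima at the two ends of the path.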